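`O(CCc1ccccc1)C(=O)/[CH:8]=[CH:2]/c1cccc(c1)F.[CH:7]1C[CH:3]=[CH:1][CH:9]=1.C(F)(F)(F)c1cc(C(F)(F)F)cc(c1)NC(=S)Nc1cc(cc(C(F)(F)F)c1)C(F)(F)F`

Which barrier and which transition-state lengths for the new bonds C2-C3 and C8-C7 belong to the step `O(CCc1ccccc1)C(=O)/[CH:8]=[CH:2]/c1cccc(c1)F.[CH:7]1C[CH:3]=[CH:1][CH:9]=1.C(F)(F)(F)c1cc(C(F)(F)F)cc(c1)NC(=S)Nc1cc(cc(C(F)(F)F)c1)C(F)(F)F>>c1(CCOC(=O)[C@@H:8]2[C@H:7]3[CH:9]=[CH:1][C@@H:3]([C@H:2]2c2cc(ccc2)F)C3)ccccc1.FC(F)(c1cc(cc(c1)NC(Nc1cc(C(F)(F)F)cc(c1)C(F)(F)F)=S)C(F)(F)F)F`?

The forecaster reasoned that the diaryl thiourea would take no part in bond making and would only bind to the ester carbonyl. The forecaster judged the substrate only moderately reactive, since the aryl group on C2 would lose part of its conjugation with the alkene. Binding at the ester should lower the acceptor orbital and should make C2 the more electrophilic end. The forecaster thought the meta fluorine would add a small further withdrawal. It concluded that these effects would bring the barrier down relative to the uncatalysed ester.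

The forecaster argued that the same polarisation would set the difference between the new bonds. The forecaster reasoned that electron flow from C3 into C2 would build up enolate-like charge on the ester, and it thought the diaryl thiourea would stabilise that charge. The forecaster therefore expected C2-C3 to be the more advanced bond, and it expected C8-C7 to be the less advanced one. The aryl group should offset some of this polarisation, and the forecaster judged that the difference would stay moderate. The forecaster had the drawings, the bonds that change, the method and what was asked, but no number.

The drawing shows a Diels-Alder reaction of an unsaturated carbonyl compound with a thiourea beside it. In the substrate the ester group stands on C8 and the fluorinated aryl ring on C2. C3 and C7 are the ends of the diene unit in the cyclopentadiene, with C1 and C9 between them. C2-C3 and C8-C7 form. C8-C2, C3-C1 and C9-C7 each drop to a single bond in the product, and C1-C9 rises to a double bond. The diaryl thiourea is drawn unchanged on both sides.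

The origin of both energies and geometries is OrbMol v2, a neural network potential. The potential aims to copy ωB97M-V/def2-TZVPD. Geometries and energies both include a correction from a small network trained on similar steps at the potential's target DFT level. Throughout, gas-phase electronic energy is meant, counted from the minimum at the start of the path; at the reactant end the molecules lie together as a single complex.

How large is the barrier? The calculation shows a barrier that comes to 18.0 kcal/mol. The blind guess of 17.0 kcal/mol for the barrier lies 1.0 kcal/mol under the calculated value. The whole step comes with a -19.2 kcal/mol reaction energy, between the two end minima, the products lying together as one complex. The start is one located arrangement of the partners, in one conformer, which need not be the lowest.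

How far have the bonds changed at the transition state? Here, Wiberg bond orders stem from GFN2-xTB. The new bonds carry a C2-C3 bond order of 0.35 at the transition state and a C8-C7 bond order of 0.28. The alkene bond of the substrate shows a C8-C2 bond order of 1.40. Within the cyclopentadiene carbons, the computed structure has a C3-C1 bond order of 1.43, a C1-C9 bond order of 1.41 and a C9-C7 bond order of 1.47.

What lengths go with these bonds? The product carries a C2-C3 separation of 1.57 Å at the product end of the path and a C8-C7 distance of 1.58 Å at the product end of the path. The saddle point shows C2-C3 of length 2.14 Å. The guess of 2.10 Å for C2-C3 is 0.04 Å shorter than the calculated value. For the other new bond, the computed structure has C8-C7 measuring 2.25 Å in the transition state. The forecast of 2.45 Å for C8-C7 is 0.20 Å longer than the calculated value. The drawing leaves out a hydrogen bond from a hydrogen on nitrogen of the diaryl thiourea to a carbonyl oxygen, present at all three points. The drawing leaves out a hydrogen bond from another hydrogen on nitrogen of the diaryl thiourea to a carbonyl oxygen, present at all three points. The carbonyl group on the alkene lies away from the diene (exo), and the other approach is not told here.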